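What does the saddle point look like in `O(c1cc(c(cc1)/C=C/c1n[c:8](c2ccccc2n1)[Cl:3])OC)C.c1[c:7](cccc1)[O-:1]>>[O:1]([c:8]1c2ccccc2nc(/C=C/c2c(OC)cc(cc2)OC)n1)[c:7]1ccccc1.[Cl-:3]`, how high is the barrier, and how long are C8-O1 and C8-Cl3 there?

The forecaster thought that C8 would be strongly activated. It reasoned that the two ring nitrogens could take up the negative charge arriving at that carbon. It expected the fused benzene ring and the styryl arm to spread that charge further, but it was mistaken about the styryl arm, which sits meta to C8 and cannot take up that charge by resonance. The forecaster judged that phenoxide would be a soft and fairly weak nucleophile. It would have to give up much of its internal charge stabilisation to bond. Chloride should leave easily. The forecaster concluded that a single saddle point should carry both bond changes. At that saddle point both bonds should be stretched beyond their normal values. The new carbon-oxygen bond should remain well short of a mere contact. The carbon-chlorine bond should be stretched only moderately. For the barrier, the forecaster reasoned that the bound partners would have to give back part of their attraction. It reasoned that the strong activation would offset what the ring lost. The forecaster guessed a single figure for the barrier from these points.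

Now let us read the structures themselves, patiently. In the substrate C8 carries Cl3. In the phenoxide O1 sits on C7 and bears the negative charge. In the products O1 links C8 and C7, and the chlorine stands alone as chloride. Between these pictures C8-O1 forms and C8-Cl3 breaks.

With that drawn, we can turn to the calculation.

The drawing shows an attack of an anion on a halogen-bearing aromatic carbon.

Energies and coordinates were computed with OrbMol v2 (a neural network potential).

Gas-phase free energy (low modes treated after Grimme, at 298 K and 1 atm) is meant, counted from the two partners' complex, unless said otherwise.

How high is the climb to the saddle point? The calculation returns a 3.4 kcal/mol barrier. The blind guess of 12.0 kcal/mol for the barrier lay 8.6 kcal/mol too high. The step as a whole comes with a reaction energy of -25.3 kcal/mol from one end of the path to the other, with the products together as one complex. The barrier comes from one starting conformer.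

Now to the saddle point itself, where we can look at the partners and at the bonds. The charges and the Wiberg bond orders come from GFN2-xTB. Between the two partners, the phenoxide has given up charge at the saddle point, and the substrate has taken up charge at the saddle point. Inside the phenoxide, the optimised structure has a bond order of 1.23 for C7-O1 at the saddle. At C8 the same picture carries a bond order of 0.36 for C8-O1 and a bond order of 0.89 for C8-Cl3.

The lengths you asked about come next. The bond to oxygen comes with C8-O1 measuring 1.34 Å at the product end of the path and a C8-O1 distance of 1.93 Å at the saddle. The guess of 1.90 Å for C8-O1 turned out 0.03 Å too short. The bond to chlorine shows C8-Cl3 at 1.74 Å in the path's first minimum and a C8-Cl3 distance of 1.78 Å in the transition state. The guess of 2.00 Å for C8-Cl3 turned out 0.22 Å too long. The potential approximates ωB97M-V with def2-TZVPD. One shift fitted to DFT on like steps lowered the energy of the saddle point by three tenths of a kcal/mol.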